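A: Read the groups off the drawing: `C1(O[C@H](C2[C@H]([C@H](C(=C)[CH:8]=[CH2:3])[C@@H](OC(C)=O)OC=2)C1)CC=C(C)C)=O.C1CCCCC1[C:2]#[N+:4][O-:5]>>O1C=C2[C@H]([C@@H]([C@H]1OC(=O)C)C([C@H:8]1[CH2:3][C:2](C3CCCCC3)=[N:4][O:5]1)=C)CC(=O)O[C@H]2CC=C(C)C`. C3 is a bare methylene end, and its neighbour C8 carries one hydrogen. C8 is joined to a carbon bearing a second methylene end, and that carbon is bonded to the ring. On the other partner, C2 carries the cyclohexyl ring and is triple-bonded to N4, which is bonded to O5. This is a cycloaddition of a nitrile oxide to a terminal alkene.

B: Which bonds change?

A: C3-C2 and C8-O5 form. C3-C8 turns into a single bond, and C2-N4 into a double bond.

B: What would one expect from the structures?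

A: The forecaster had the structures, the bonds that change, the method and what was asked, but no number. The forecaster pictured an early, asynchronous transition state. The forecaster reasoned that carbon-carbon bonding would be the further along, since C3 would be unhindered and C2 would have the larger frontier orbital coefficient. The forecaster expected the carbon-oxygen contact to be the longer one, since the branched substituent on C8 should hinder it.

B: And the height?

A: The forecaster thought conjugation in the diene should bring the barrier down slightly. It reasoned that binding between the partners would be partly given up at the saddle point, and that twisting of the diene would reduce the benefit of conjugation.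

B: What does the calculation have?

A: The source of the energies and geometries is OrbMol v2, which is a neural network potential. The potential aims to copy ωB97M-V/def2-TZVPD. Geometries and energies both include a correction from a small network trained on like steps at the potential's target DFT level. Counting starts at the complex of both partners, with gas-phase electronic energy. Charges and Wiberg bond orders stem from GFN2-xTB. The saddle point shows lengths of 2.16 Å for C3-C2 and 2.30 Å for C8-O5. The forecast of 2.24 Å for C3-C2 ended up 0.08 Å too long. The guess of 2.42 Å for C8-O5 ended up 0.12 Å too long.

B: And once formed?

A: The new bonds stand at a C3-C2 distance of 1.51 Å in the path's last minimum and a C8-O5 distance of 1.45 Å at the product end of the path.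

B: How far have the bonds changed at the saddle point?

A: The two new bonds show a bond order of 0.29 for C3-C2 in the transition state and a bond order of 0.17 for C8-O5. On the side of the bonds that give up order stand a bond order of 1.62 for C3-C8, a bond order of 2.09 for C2-N4 and a bond order of 1.37 for N4-O5.

B: Which partner gives up charge?

A: The substrate has given up electron density at the transition state, and the cyclohexyl nitrile oxide has taken up electron density at the transition state.

B: How high is the step?

A: The calculation arrives at a barrier that comes to 19.5 kcal/mol. The blind guess of 13.0 kcal/mol for the barrier lay 6.5 kcal/mol too low. Just one starting arrangement and conformer of the partners was followed.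

B: And on the product side?

A: There the calculation gives a -37.9 kcal/mol reaction energy from the first minimum to the last.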